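How close can somebody come to this transition state with nothing but the structures to go on?

Let us begin with what the forecaster could see, and what it could not. It had the reaction as drawn, with its atoms labelled: `c1ccc([CH:5]=[N+:3]=[N-:1])cc1.c1coc(C[C:7]#[CH:9])n1>>c1ccc([C@H:5]2[N:3]=[N:1][C:7](Cc3ncco3)=[CH:9]2)cc1`. It also had the bonds that change, the level and the medium. It had no number from the calculation: no energy, no length, no charge.

As drawn, from left to right, this step is a 1,3-dipolar cycloaddition of a diazo compound to an alkyne.

Partner A is `[N-:1]=[N+:3]=[CH:5]c1ccccc1`, which bears N1, N3 and C5, and partner B is `[CH:9]#[C:7]Cc1ncco1`, which bears C7 and C9.

Read the drawing with me. In partner A the chain runs C5, N3, N1, and C5 carries a hydrogen and the phenyl ring. In partner B the triple bond joins C7 and C9. C9 is the terminal carbon with its hydrogen, and C7 carries the methylene group that leads to the oxazole ring. Two bonds form, C5-C9 and N1-C7, and they close a five-membered ring that holds C5, N3, N1, C7 and C9. In the product C5-N3 drops to a single bond and C7-C9 to a double bond.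

The forecaster reasoned that C5 was the more nucleophilic end of the dipole. It reasoned that the phenyl group lent the dipole a somewhat larger coefficient at carbon. The forecaster judged that C9 was the most accessible carbon of partner B and the one that would receive a nucleophile most easily. It thought that the methylene spacer at C7 would neither conjugate strongly with the triple bond nor block it badly. The forecaster expected C5-C9 to be clearly shorter than N1-C7 at the saddle point. The forecaster reasoned that the phenyl group would stabilize the diazo reactant and that the alkyne would be unactivated. It argued that joining two molecules would cost translational and rotational freedom and add an entropic penalty to the free energy. The forecaster pictured long forming bonds and still nearly linear fragments. It assumed that the step would be exergonic, and it concluded that the transition state would be early.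

Now to the saddle point itself. In the calculation it carries a single imaginary frequency of 460i cm-1. Along the path the bonds change in one stage. The optimised structure has C5-C9 measuring 2.23 Å at the transition state. The forecast of 2.20 Å for C5-C9 is 0.03 Å shorter than the calculated value and counts as a hit. At the nitrogen end the saddle point has N1-C7 measuring 2.31 Å. The forecast of 2.50 Å for N1-C7 is 0.19 Å longer than the calculated value. For scale, the path ends with C5-C9 measuring 1.50 Å at the product end of the path and N1-C7 measuring 1.44 Å.

How far have the bonds come? Here by bond order is meant the Wiberg bond order in the IAO basis, by charge the IAO charge, at B3LYP-D3(BJ)/def2-SVP. The saddle point shows C5-C9 with a bond order of 0.30 at the transition state and N1-C7 with a bond order of 0.25. Among the bonds the two partners brought along, it has C5-N3 with a bond order of 1.27, C9-C7 with a bond order of 2.56 and N1-N3 with a bond order of 2.28. C5-C9 has made 30% of its change in bond order, and N1-C7 has made 23% of its change in bond order. The two forming bonds have made 26% of their change in bond order on average. The blind forecast that the transition state would be early holds: this is an early transition state. Between the partners, partner A has given up 0.09 e of charge at the transition state, and partner B has taken up 0.09 e of charge at the transition state.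

What remains is the height of the barrier. Unless something else is named, barriers are counted from the separated molecules and given in free energy (low modes after Grimme, 1 M), in the gas phase, at ωB97M-V/def2-TZVP//B3LYP-D3(BJ)/def2-SVP. On the split into distortion and interaction, the 17.5 kcal/mol of electronic energy to distort partner A, the 8.6 kcal/mol of electronic energy to distort partner B and the electronic interaction energy of -13.8 kcal/mol between them add up to the barrier of 12.3 kcal/mol in electronic energy above the separated molecules at B3LYP-D3(BJ)/def2-SVP in the gas phase. Then the free energy: on the geometries optimised at B3LYP-D3(BJ)/def2-SVP, the saddle point's and those of the minima on both sides, the barrier in free energy (low modes after Grimme, 1 M) above the separated molecules in the gas phase comes to 24.6 kcal/mol at B3LYP-D3(BJ)/def2-SVP, 30.0 kcal/mol at M06-2X/def2-TZVP, 28.3 kcal/mol at ωB97X-D/6-311+G(d,p), 27.7 kcal/mol at ωB97X-D/def2-SVP and 27.9 kcal/mol at ωB97M-V/def2-TZVP. The blind forecast of 29.0 kcal/mol for the barrier in free energy (low modes after Grimme, 1 M) above the separated molecules at ωB97M-V/def2-TZVP//B3LYP-D3(BJ)/def2-SVP in the gas phase lies 1.1 kcal/mol over the calculated value and counts as a hit.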